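`COC(=O)[C:6](C#N)=[N+:5]=[N-:7].C[C:3]#[C:8]Br`

What has to be known about a ring closure is settled atom by atom, and the ring comes first. The reacting atoms are C6, N5 and N7 of one molecule and C3 and C8 of the other, five atoms that make up the ring at the transition state, with the ester carbonyl group s-cis to the C6-N5 double bond. The three-atom partner is `COC(=O)[C:6](C#N)=[N+:5]=[N-:7]`. In it C6 carries a methyl ester group and a cyano group and is doubly bonded to N5, which bears a formal positive charge. N7 is the terminal nitrogen and bears the formal negative charge. The two-atom partner is `C[C:3]#[C:8]Br`, an alkyne with a methyl group on C3 and a bromine atom on C8.

The product is `COC(=O)[C@@:6]1(C#N)[N:5]=[N:7][C:3](C)=[C:8]1Br`, a five-membered ring. Reading the drawn structures against each other shows what has to happen. C6-C8 forms, and N7-C3 forms. C6-N5 drops to a single bond, and C8-C3 is a triple bond in the alkyne and a double bond in the ring. The carbon with ester and cyano groups therefore ends up next to the carbon with bromine, and the terminal nitrogen next to the carbon with the methyl group.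

That much is bookkeeping. Three things remain open. Do the two new bonds close together or one after the other? Where on the path does the transition state lie? How high is the barrier?

To follow the path, some conventions are needed. On the bonds, bond orders are Wiberg bond orders in the IAO basis. On the energies, what follows is electronic energy at B3LYP-D3(BJ)/def2-SVP in the gas phase wherever nothing else is named, with each barrier counted from the complex of the two partners.

What is to be looked at on the reactant side of the path is the pair of gaps across which the two molecules meet, the one between the two carbon atoms and the one between nitrogen and carbon. In the calculation, 26% into the stretch of the path in which the bonds change, the electronic energy at B3LYP-D3(BJ)/def2-SVP in the gas phase stands at 24.8 kcal/mol above the complex of the two partners; C6-C8 is 2.39 Å long (bond order 0.19), N7-C3 is 2.25 Å long (0.23).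

Where does the saddle point stand relative to such a point? According to the computed path, the transition state comes at 32% of the stretch of the path in which the bonds change. The classification comes with it: judged by how far the bond changes have come, the transition state is early.

How high is the top, then? The climb comes out as a barrier of 25.4 kcal/mol in electronic energy above the complex of the two partners at B3LYP-D3(BJ)/def2-SVP in the gas phase. A sceptic asks for a second opinion on the same geometry, and that gives a barrier of 28.6 kcal/mol in electronic energy above the complex of the two partners at ωB97M-V/def2-TZVP//B3LYP-D3(BJ)/def2-SVP in the gas phase.

Next comes the question of sequence, which one point alone leaves open. It has to be asked over the whole stretch, for each new bond separately. For the carbon-carbon bond, C6-C8 reaches half of its change at 50% of the stretch of the path in which the bonds change. For the nitrogen-carbon bond, N7-C3 reaches half of its change at 51% of that stretch. The verdict on the order is that along the path C6-C8 and N7-C3 change together.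

What is left to inspect is the product end, where the same two distances and the energy tell how the ring stands as it closes. There, 97% into the stretch of the path in which the bonds change, the electronic energy at B3LYP-D3(BJ)/def2-SVP in the gas phase stands at 22.9 kcal/mol below the complex of the two partners; C6-C8 is 1.60 Å long (bond order 0.92), N7-C3 is 1.52 Å long (0.99).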